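Let us stand where the forecaster stood. It sees the structures, the bonds that change and what is asked of it, and it sees no number of the calculation: no energy and no length. We put the reaction on the board as it was drawn: `c1c(ccc(Cc2ncn3c2ncn[c:7]3[O-:8])c1)C.[CH3:4][Cl:2]>>c1cc(Cc2c3n(cn2)[c:7](ncn3)[O:8][CH3:4])ccc1C.[Cl-:2]`.

The change drawn is a substitution of halide by an aryloxide.

Let us read the left side with care. The substrate is a fused bicycle, a five-membered ring sharing a side with a six-membered ring, and a methylene links the five-membered ring to a tolyl group. O8 bears the formal negative charge and is bonded to C7, which has two ring nitrogens as its other neighbours. The chloromethane offers C4 bonded to Cl2. Going over to the right side, O8-C4 forms, C4-Cl2 breaks, and chloride stands alone.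

Now the forecaster's thinking. The forecaster pictured a backside displacement at the methyl carbon. It reasoned that the charge of O8 would spread over the fused bicycle like that of an amide anion. It expected O8 to be a weaker nucleophile than a phenoxide oxygen for that reason. The forecaster concluded that the saddle point should lie above the separated partners in electronic energy. It assumed that joining two species into one would add an entropy cost in free energy. Those two contributions should give its figure for the barrier. The forecaster thought chloride a decent leaving group and the stabilised oxygen anion a modest nucleophile. It inferred its lengths for O8-C4 and C4-Cl2 at the saddle point from that pairing.

So we turn to the calculation.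

The neural network potential OrbMol v2 yielded both energies and geometries.

For everything that comes next, the zero is the separated molecules, with gas-phase free energy (low modes treated after Grimme, at 298 K and 1 atm), where nothing else is named.

How high does the saddle point stand for the substrate and the chloromethane? The computation finds a 26.1 kcal/mol barrier. The barrier rests on a single starting conformer.

The blind forecast of 18.0 kcal/mol for the barrier proved 8.1 kcal/mol too low.

The two sides of the step are set apart by a 24.7 kcal/mol reaction energy between the separated, relaxed molecules of both sides.

Now the saddle point itself, and its bonds. Charges and Wiberg bond orders stem from GFN2-xTB. We read off an O8-C4 bond order of 0.45 in the transition state, a C4-Cl2 bond order of 0.41 and a C7-O8 bond order of 1.39.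

Next come the distances. For the bond that breaks, we write a C4-Cl2 distance of 1.81 Å at the start of the path and beside it a C4-Cl2 distance of 2.38 Å at the saddle point.

The guess of 2.15 Å for C4-Cl2 turned out 0.23 Å too short.

For the bond that forms, we set an O8-C4 distance of 1.48 Å at the product end beside an O8-C4 distance of 1.88 Å at the transition state.

The forecast of 1.92 Å for O8-C4 turned out 0.04 Å too long. The potential aims to copy ωB97M-V in def2-TZVPD.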